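In `O[C:6](O)=[O:4].C[CH:7](N)N>>C[C:7](N)(N)[C:6](O)(O)[OH:4]` the bonds to make are C7-C6 and H7-O4, and the bond to break is C7-H7. Look at the two partners as drawn. C7 carries a methyl group, two amino groups and the hydrogen H7. C6 carries two hydroxyl groups and the doubly bonded oxygen O4. In the product C7 and C6 are joined, the former H7 is bound to O4, and C6-O4 drops to a single bond. C6 ends up with three hydroxyl groups. So a hydrogen passes from carbon to oxygen while a new carbon-carbon link joins the two molecules. At the saddle point the reacting atoms C7, C6, O4 and H7 form a ring of four atoms.

That saddle point and the minima on both sides were optimised at B3LYP-D3(BJ)/def2-SVP, and every other level here is a single point on those structures. When I read a barrier in a paper, the level is part of the number. What does going to another level do to this barrier, and how high is it at each one? The level is B3LYP-D3(BJ)/def2-SVP in the gas phase and the energies are given in electronic energy, unless something else is named; a barrier is counted from the separated molecules.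

Take the shifts one at a time, starting with the level that keeps the basis set of the geometry. In electronic energy in the gas phase, the change from B3LYP-D3(BJ)/def2-SVP to B3LYP/def2-SVP//B3LYP-D3(BJ)/def2-SVP raises the barrier, counted from the separated molecules, by 6.0 kcal/mol. The next level has another basis set as well, and here in electronic energy in the gas phase, the change from B3LYP-D3(BJ)/def2-SVP to M06-2X/def2-TZVP//B3LYP-D3(BJ)/def2-SVP raises the barrier, counted from the separated molecules, by 3.2 kcal/mol. The third level carries the same basis set as the second, and for this one in electronic energy in the gas phase, the change from B3LYP-D3(BJ)/def2-SVP to ωB97M-V/def2-TZVP//B3LYP-D3(BJ)/def2-SVP raises the barrier, counted from the separated molecules, by 3.9 kcal/mol.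

With the shifts in hand, I want the heights I would actually quote. The level of the optimised structures themselves gives a barrier in electronic energy above the separated molecules at B3LYP-D3(BJ)/def2-SVP in the gas phase that comes to 76.4 kcal/mol. Taking the single points in the same order, the first gives a barrier in electronic energy above the separated molecules at B3LYP/def2-SVP//B3LYP-D3(BJ)/def2-SVP in the gas phase that comes to 82.4 kcal/mol. The second gives a barrier in electronic energy above the separated molecules at M06-2X/def2-TZVP//B3LYP-D3(BJ)/def2-SVP in the gas phase that comes to 79.6 kcal/mol. The third gives a barrier in electronic energy above the separated molecules at ωB97M-V/def2-TZVP//B3LYP-D3(BJ)/def2-SVP in the gas phase that comes to 80.4 kcal/mol.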